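`C=C/[CH:9]=[CH:5]\[CH:8]=[CH:7]/[CH2:3]C(F)(F)F>>C=C[CH2:9]/[CH:5]=[CH:8]\[CH:7]=[CH:3]\C(F)(F)F`

`C=C/[CH:9]=[CH:5]\[CH:8]=[CH:7]/[CH2:3]C(=O)OCC>>C=C[CH2:9]/[CH:5]=[CH:8]\[CH:7]=[CH:3]\C(=O)OCC`

As drawn, from left to right, either reaction is a [1,5]-sigmatropic hydrogen shift.

A single group separates the two structures: the substituent on C3, a trifluoromethyl group in the trifluoromethyl member and an ethyl ester group, joined through its carbonyl carbon, in the ethoxycarbonyl member. All other atoms of the two reactants are alike. Each reactant is an open-chain conjugated triene. A terminal vinyl group stands on C9, C9 is double-bonded to C5, C5 is singly bonded to C8, and C8 is double-bonded to C7. C7 is attached to the saturated carbon C3, which carries H3, one further hydrogen and the group that differs. In both reactions the C3-H3 bond breaks and the H3-C9 bond forms. In the same step, C5-C9 drops to a single bond, C7-C8 drops to a single bond, C8-C5 rises to a double bond and C3-C7 rises to a double bond. The group that differs therefore sits directly on a reacting atom, the carbon that gives up H3, and no bond to it forms or breaks. Each product is an open chain in which C9 is a methylene carbon linking the vinyl group to a conjugated diene, with the double bonds C8-C5 and C3-C7 and the group on C3 at the end of the chain.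

The energies at both levels rest on the geometries optimised at B3LYP-D3(BJ)/def2-SVP; either member's barrier starts from the reactant at its lowest located minimum; no lower barrier is named where the two lie within 1.0 kcal/mol; the numbers compared are electronic energies in the gas phase.

At B3LYP/def2-SVP the barrier is 43.4 kcal/mol for the trifluoromethyl member and 38.6 kcal/mol for the ethoxycarbonyl member; the ethoxycarbonyl member's is the lower by 4.8 kcal/mol.

The barriers at B3LYP-D3(BJ)/def2-SVP are 40.3 kcal/mol for the trifluoromethyl member and 36.4 kcal/mol for the ethoxycarbonyl member: the ethoxycarbonyl member has the lower one, by 3.9 kcal/mol.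

Between B3LYP/def2-SVP and B3LYP-D3(BJ)/def2-SVP the two barriers move by -3.1 kcal/mol (the trifluoromethyl member) and -2.2 kcal/mol (the ethoxycarbonyl member); the gap, the ethoxycarbonyl member's barrier less the trifluoromethyl member's, goes from -4.8 kcal/mol to -3.9 kcal/mol: a move of 0.9 kcal/mol.

Over 146 counted pairs, made of 105 reactions of this class, the same change of level moves a barrier by 1.9 kcal/mol in the median and a pair's gap by 0.4 kcal/mol, sizes without sign; eight of ten gaps move by 0.8 kcal/mol or less; of the 59 pairs whose gap is called at B3LYP/def2-SVP, the order is kept at B3LYP-D3(BJ)/def2-SVP by 51, turned round by none and too close to call for 8; this pair is one of those counted.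

Turning to a further pair of the class, carry the gap over from B3LYP/def2-SVP to B3LYP-D3(BJ)/def2-SVP unchanged and allow 0.8 kcal/mol, which covers eight cases of ten; the barriers themselves move at least twice as far: 1.9 kcal/mol in the median against 0.4 kcal/mol; what is counted is how the change of level carries through a pair, not the error of either level.

The gap of this pair moves by 0.9 kcal/mol, which lies beyond the 0.8 kcal/mol of eight in ten; and the order stands: the lower barrier is the ethoxycarbonyl member's at B3LYP/def2-SVP and at B3LYP-D3(BJ)/def2-SVP.

How often such an estimate holds was counted on some computed cases of the class; for further cases it may hold less often.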